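The diazo compound `C=C[C:4](C(=O)OC)=[N+:3]=[N-:7]` has the terminal nitrogen N7 joined to N3, and N3 joined to the diazo carbon C4. C4 carries a vinyl group and an ester group. The alkyne `C[C:8]#[C:9]C(F)(F)F` is unsymmetrical: C8 bears a methyl group and C9 bears a trifluoromethyl group. The two ends of the diazo unit, C4 and N7, can meet the two alkyne carbons in two ways, and each way closes a five-membered ring.

Path 2 is drawn as `C=C[C:4](C(=O)OC)=[N+:3]=[N-:7].C[C:8]#[C:9]C(F)(F)F>>C=C[C@@:4]1(C(=O)OC)[N:3]=[N:7][C:8](C)=[C:9]1C(F)(F)F`. On this path C4-C9 forms and N7-C8 forms. The trifluoromethyl group then stands on the ring carbon bonded to C4, and the methyl group stands on the ring carbon bonded to N7. Path 1 is drawn as `C=C[C:4](C(=O)OC)=[N+:3]=[N-:7].C[C:8]#[C:9]C(F)(F)F>>C=C[C@@:4]1(C(=O)OC)[N:3]=[N:7][C:9](C(F)(F)F)=[C:8]1C`. On this path C4-C8 forms and N7-C9 forms. The methyl group then stands on the ring carbon bonded to C4, and the trifluoromethyl group stands on the ring carbon bonded to N7. In both products C4-N3 drops to a single bond, C8-C9 drops from a triple to a double bond, and C4 is a quaternary ring carbon that still bears the vinyl and ester groups.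

From these structures the forecaster reasoned that C4 would be the nucleophilic end of the dipole and N7 the electrophilic end. It reasoned that the trifluoromethyl group would make C8 the carbon that accepts electrons and C9 the end that a nucleophile avoids. The forecaster argued that the pairing of C4 with C8 and of N7 with C9 would be the electronically preferred one. The forecaster judged that the trifluoromethyl group would be unwelcome next to the quaternary C4 on path 2. The forecaster expected that path 1 would have the lower barrier.

The level is ωB97M-V/def2-TZVP//B3LYP-D3(BJ)/def2-SVP in the gas phase, the energies are given in electronic energy and a barrier is counted from the separated molecules, unless something else is named. As for the barriers, the blind forecast that path 1 would have the lower barrier does not hold: the barrier in electronic energy above the separated molecules at ωB97M-V/def2-TZVP//B3LYP-D3(BJ)/def2-SVP in the gas phase on path 2, 18.4 kcal/mol, and that on path 1, 17.8 kcal/mol, are about the same.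

Each path passes through its own transition state. In both, the reacting atoms form a ring of five atoms, and the shape is s-trans: the oxygen of the non-reacting carbonyl group on C4 lies on the side of its bond to C4 away from the double bond C4-N3.

What do the two forming bonds look like at these saddle points? Bond orders are Wiberg bond orders in the IAO basis, at B3LYP-D3(BJ)/def2-SVP. On path 2, C4-C9 stands at 28% of its change in bond order at the transition state of path 2, and N7-C8 stands at 29% of its change in bond order. At the transition state of path 2, N7-C8 and C4-C9 are about equally far along. Turning to path 1, C4-C8 stands at 28% of its change in bond order at the transition state of path 1, and N7-C9 stands at 30% of its change in bond order. Across the pair, the transition state is early in both paths, and the two paths are about the same in the mean share of their change in bond order that the two forming bonds have made and the synchronicity, all at the transition state.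

Setting the two saddle points side by side, the barrier in electronic energy above the separated molecules at ωB97M-V/def2-TZVP//B3LYP-D3(BJ)/def2-SVP in the gas phase of path 1 and that of path 2 lie 0.6 kcal/mol apart, which counts as about the same. On that gap, path 1 and path 2 lie too close to name a winner. A second comparison of the same two saddle points stands beside this one: the barrier in electronic energy above the separated molecules at B3LYP-D3(BJ)/def2-SVP in the gas phase on path 2, 13.4 kcal/mol, and that on path 1, 13.6 kcal/mol, are about the same. For the two ring products, the reaction energy in electronic energy between the separate, relaxed molecules of the two sides at ωB97M-V/def2-TZVP//B3LYP-D3(BJ)/def2-SVP in the gas phase on path 1, -44.2 kcal/mol, is higher than that on path 2, -45.6 kcal/mol.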